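Look first at the diene, `C=C(C)C(=C)F`, and read the groups off it. With labels it is `C[C:4](=[CH2:9])[C:1](F)=[CH2:3]`: C1 carries the fluorine, C4 carries the methyl group, and a single bond joins the two. Each of them also bears a methylene end: C3 sits on C1, and C9 sits on C4. Now take the second reactant, `COC(=O)C=O`, which with labels is `COC(=O)[CH:6]=[O:5]`. Its carbonyl carbon C6 carries the ester group, and its carbonyl oxygen is O5. You can see at once that both molecules have two different ends.

What must happen when they meet? Two bonds form and a ring of six atoms closes. C1-C4 rises to a double bond. C3-C1 drops to a single bond, C4-C9 drops to a single bond and C6-O5 drops to a single bond. Where, then, is the fork? It lies in which end goes to which atom. In path 1 and path 2, C9-C6 forms and C3-O5 forms. In path 3 and path 4, C3-C6 forms and C9-O5 forms. Path 1 is `C[C:4](=[CH2:9])[C:1](F)=[CH2:3].COC(=O)[CH:6]=[O:5]>>COC(=O)[C@@H:6]1[CH2:9][C:4](C)=[C:1](F)[CH2:3][O:5]1`, and path 3 is `C[C:4](=[CH2:9])[C:1](F)=[CH2:3].COC(=O)[CH:6]=[O:5]>>COC(=O)[C@@H:6]1[CH2:3][C:1](F)=[C:4](C)[CH2:9][O:5]1`. Each connectivity then comes under two names: path 1 and path 3 are endo, path 2 and path 4 are exo, and in all four the ester carbonyl group is s-trans to the reacting C6-O5 double bond. The two products of a pair are mirror images as computed, but the configuration at C6 is arbitrary: each path gives both enantiomers.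

What would you guess from these drawings alone? The forecaster reasoned that fluorine and methyl would each enlarge the frontier coefficient on the neighbouring terminus. The forecaster thought that the fluorine lone pairs would donate more strongly than the methyl group. It reasoned that the larger coefficient should go to C6, and it expected that C3 would bond to C6 and C9 to O5. The forecaster argued that path 1 and path 2 would also bring fluorine lone pairs close to oxygen lone pairs, and that this repulsion would raise those barriers further. Within each pair the forecaster expected that endo would lie below exo. It expected that the split between the connectivities would be larger than the split between endo and exo.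

For the energies, unless something else is named, an energy here is an electronic energy at ωB97M-V/def2-TZVP on geometries from B3LYP-D3(BJ)/def2-SVP in the gas phase, and a barrier is counted from the separated molecules. The blind forecast that the barriers would rise in the order path 3, path 4, path 1 and path 2 holds as far as the calculation tells them apart: in rising order of the barrier in electronic energy above the separated molecules at ωB97M-V/def2-TZVP//B3LYP-D3(BJ)/def2-SVP in the gas phase: path 3, 16.9 kcal/mol; path 4, 18.6 kcal/mol, and path 1, 19.2 kcal/mol, about the same; path 2, 20.7 kcal/mol.

Next come the transition states, where the reacting atoms form a ring of six atoms. By bond order is meant the Wiberg bond order in the IAO basis, at B3LYP-D3(BJ)/def2-SVP. Take path 2 first: the optimised structure has lengths of 2.10 Å for C9-C6 and 1.99 Å for C3-O5 at the transition state of path 2. There C9-C6 has covered 45% of the way to its product bond order, and C3-O5 has covered 39% of the way to its product bond order. Now path 3, with lengths of 2.05 Å for C3-C6 and 2.02 Å for C9-O5 at the transition state of path 3. Here C3-C6 has covered 47% of the way to its product bond order, and C9-O5 has covered 37% of the way to its product bond order. On to path 1, which has lengths of 2.03 Å for C9-C6 and 2.03 Å for C3-O5 at the transition state of path 1. In this structure C9-C6 has covered 47% of the way to its product bond order, and C3-O5 has covered 37% of the way to its product bond order. That leaves path 4, with lengths of 2.10 Å for C3-C6 and 2.00 Å for C9-O5 at the transition state of path 4. Here C3-C6 has covered 44% of the way to its product bond order, and C9-O5 has covered 37% of the way to its product bond order. Where do these saddle points stand along the path? The transition state is central in all four paths.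

Now back to the barriers. Path 3 is favoured over path 4, of the paths computed, and the barrier in electronic energy above the separated molecules at ωB97M-V/def2-TZVP//B3LYP-D3(BJ)/def2-SVP in the gas phase of path 4 lies 1.7 kcal/mol above that of path 3. Put path 1 beside path 3: the barrier in electronic energy above the separated molecules at ωB97M-V/def2-TZVP//B3LYP-D3(BJ)/def2-SVP in the gas phase of path 1 lies 2.3 kcal/mol above that of path 3. Then put path 2 beside path 3: the barrier in electronic energy above the separated molecules at ωB97M-V/def2-TZVP//B3LYP-D3(BJ)/def2-SVP in the gas phase of path 2 lies 3.8 kcal/mol above that of path 3. And what about the products, once the rings have closed? In rising order of the reaction energy in electronic energy between the separate, relaxed molecules of the two sides at ωB97M-V/def2-TZVP//B3LYP-D3(BJ)/def2-SVP in the gas phase: path 3, -32.6 kcal/mol, and path 4, -32.6 kcal/mol, and path 1, -31.9 kcal/mol, and path 2, -31.9 kcal/mol, about the same.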